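Start with what hangs on the ring in `CO[C:6]1=[CH:1][C:2](=O)[C@@H:3]1[Si](C)(C)C>>CO/[C:6]([CH:1]=[C:2]=O)=[CH:3]/[Si](C)(C)C`. The ring has four carbons. C3 carries the trimethylsilyl group and one hydrogen, C2 is the ketone carbon beside it, C1 carries one hydrogen, and C6 carries the methoxy group. So the silyl group sits right on the bond that has to go, while the methoxy group sits on the neighbouring ring carbon. C2-C3 breaks. C2-C1 rises to a double bond, C6-C3 rises to a double bond, and C1-C6 drops to a single bond.

As drawn, from left to right, this step is an electrocyclic ring opening of a cyclobutenone to a vinylketene.

From these structures one would expect the silyl group on the breaking carbon to weaken C2-C3 and ease the opening. The barrier should then sit somewhat below that of the bare ring. The methoxy group should do little for the barrier, since it would stand on neither atom of the breaking bond. The forecaster reasoned that its oxygen would mainly help the product through conjugation with the new alkene and the ketene. Opening the four-membered ring should release energy, but the forecaster argued that the ketene and the lost enone conjugation would cost about as much. The reaction was expected to end close to level and slightly uphill.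

How high is the climb, and from where do we count it? For all that comes, barriers are counted from the reactant at its lowest located minimum; unless something else is named they are given in electronic energy, in the gas phase, at ωB97M-V/def2-TZVP//B3LYP-D3(BJ)/def2-SVP. The ring opening costs a barrier of 23.7 kcal/mol in electronic energy above the reactant at its lowest located minimum at ωB97M-V/def2-TZVP//B3LYP-D3(BJ)/def2-SVP in the gas phase. The blind forecast of 26.0 kcal/mol for the barrier in electronic energy above the reactant at its lowest located minimum at ωB97M-V/def2-TZVP//B3LYP-D3(BJ)/def2-SVP in the gas phase lies 2.3 kcal/mol over the calculated value.

The path has a starting point of its own, the minimum at its reactant end. Beside the first number stands a barrier of 23.7 kcal/mol in electronic energy above the minimum at the reactant end of the path at ωB97M-V/def2-TZVP//B3LYP-D3(BJ)/def2-SVP in the gas phase.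

The method behind the number is the next variable, and with the saddle point and the minima on both sides kept as optimised at B3LYP-D3(BJ)/def2-SVP, the barrier in electronic energy above the reactant at its lowest located minimum in the gas phase comes to 21.1 kcal/mol at B3LYP-D3(BJ)/def2-SVP, 22.7 kcal/mol at PBE0-D3(BJ)/def2-TZVP, 27.2 kcal/mol at ωB97X-D/def2-SVP, 25.1 kcal/mol at ωB97X-D/def2-TZVP and 23.7 kcal/mol at ωB97M-V/def2-TZVP. Each of three shifts can also be read on its own. For the first, set against B3LYP-D3(BJ)/def2-SVP, PBE0-D3(BJ)/def2-TZVP//B3LYP-D3(BJ)/def2-SVP raises the barrier, counted from the reactant at its lowest located minimum, by 1.6 kcal/mol, both in electronic energy in the gas phase. For the second, set against B3LYP-D3(BJ)/def2-SVP, ωB97X-D/def2-SVP//B3LYP-D3(BJ)/def2-SVP raises the barrier, counted from the reactant at its lowest located minimum, by 6.1 kcal/mol, both in electronic energy in the gas phase. For the third, set against B3LYP-D3(BJ)/def2-SVP, ωB97X-D/def2-TZVP//B3LYP-D3(BJ)/def2-SVP raises the barrier, counted from the reactant at its lowest located minimum, by 4.0 kcal/mol, both in electronic energy in the gas phase.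

Solvent comes last, with two continuum models for each of two solvents. Going from the gas phase to a conductor-like polarizable continuum model of acetonitrile at B3LYP-D3(BJ)/def2-SVP, in electronic energy, raises the barrier, counted from the reactant at its lowest located minimum, by 2.2 kcal/mol. With the other model for that solvent, going from the gas phase to the SMD (solvation model based on density) continuum model of acetonitrile at B3LYP-D3(BJ)/def2-SVP, in electronic energy, raises the barrier, counted from the reactant at its lowest located minimum, by 2.2 kcal/mol. In the second solvent, going from the gas phase to a conductor-like polarizable continuum model of toluene at B3LYP-D3(BJ)/def2-SVP, in electronic energy, raises the barrier, counted from the reactant at its lowest located minimum, by 1.2 kcal/mol. With its other model, going from the gas phase to the SMD (solvation model based on density) continuum model of toluene at B3LYP-D3(BJ)/def2-SVP, in electronic energy, raises the barrier, counted from the reactant at its lowest located minimum, by 1.5 kcal/mol.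

That leaves where the step leads. The step shows a 7.2 kcal/mol reaction energy in electronic energy between the minima at the two ends of the path at B3LYP-D3(BJ)/def2-SVP in the gas phase. It also shows an 8.8 kcal/mol reaction energy in electronic energy between the minima at the two ends of the path at ωB97M-V/def2-TZVP//B3LYP-D3(BJ)/def2-SVP in the gas phase. The opening carries a 3.0 kcal/mol reaction energy in electronic energy between the separate, relaxed molecules of the two sides at ωB97M-V/def2-TZVP//B3LYP-D3(BJ)/def2-SVP in the gas phase. The blind forecast of 3.0 kcal/mol for the reaction energy in electronic energy between the separate, relaxed molecules of the two sides at ωB97M-V/def2-TZVP//B3LYP-D3(BJ)/def2-SVP in the gas phase is exactly the calculated value and counts as a hit.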